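`CC[C:8]#[N+:9][CH2-:2].c1cncc([C:6]#[CH:1])c1>>CC[C:8]1=[N:9][CH2:2][C:6](c2cccnc2)=[CH:1]1`

`CC[C:8]#[N+:9][CH2-:2].Cl[C:6]#[CH:1]>>CC[C:8]1=[N:9][CH2:2][C:6](Cl)=[CH:1]1`

The two reactions drawn here belong to one class: read from left to right, each is a 1,3-dipolar cycloaddition of a nitrile ylide to an alkyne.

The single change between the two structures is the group on C6: the 3-pyridyl member bears a pyridine ring there, bonded through a ring carbon, and the chloro member bears a chlorine atom. C6 is itself a reacting atom, and it gains a bond in each reaction. The other partner is the same nitrile ylide in both members: C2, a methylene end with a formal negative charge, is bonded to N9, which has a formal positive charge, and N9 is triply bonded to C8, which carries an ethyl group. The alkyne in each member is terminal: C1 bears a hydrogen atom and is triply bonded to C6. No bond breaks as drawn. In both reactions two bonds form, C8-C1 and C2-C6. C1-C6, a triple bond in the alkyne, is a double bond in the product, and the carbon-nitrogen triple bond of the ylide is drawn as a double bond there. Each product is a five-membered ring of four carbons and one nitrogen, with an ethyl group on the carbon of its carbon-nitrogen double bond. In that ring C2 is a methylene group between N9 and C6, and C6, double-bonded to C1, carries the 3-pyridyl group or the chlorine atom.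

Electronic energy and the gas phase apply to every barrier here; two barriers that lie 1.0 kcal/mol or less apart count as too close to call; the geometries come from B3LYP-D3(BJ)/def2-SVP for both levels; either member's barrier starts from the separated molecules. At B3LYP-D3(BJ)/def2-SVP, the 3-pyridyl member has a barrier of 3.4 kcal/mol and the chloro member one of 4.9 kcal/mol; the 3-pyridyl member's is the lower by 1.5 kcal/mol. For the 3-pyridyl member the barrier at ωB97M-V/def2-TZVP is 7.2 kcal/mol, for the chloro member it is 7.2 kcal/mol, alike to the tenth and so too close to call. The change from B3LYP-D3(BJ)/def2-SVP to ωB97M-V/def2-TZVP moves the 3-pyridyl member's barrier by +3.8 kcal/mol and the chloro member's by +2.3 kcal/mol; taken as the chloro member's barrier less the 3-pyridyl member's, the gap is +1.5 kcal/mol at B3LYP-D3(BJ)/def2-SVP and 0.0 kcal/mol at ωB97M-V/def2-TZVP, a move of 1.5 kcal/mol. Taking the counted pairs of the class together, 242 pairs of 245 reactions, a single barrier moves by a median of 2.7 kcal/mol, the gap of a pair by a median of 0.4 kcal/mol, signs left aside; eight of ten gaps stay within 0.7 kcal/mol; of the 167 pairs whose gap is called at B3LYP-D3(BJ)/def2-SVP, the order at ωB97M-V/def2-TZVP is the same in 131, the reverse in none and too close to call in 36; this pair is one of those counted. Turning to a further pair of the class, the gap at B3LYP-D3(BJ)/def2-SVP carries over to ωB97M-V/def2-TZVP as it is, within 0.7 kcal/mol in eight cases of ten; against a gap's 0.4 kcal/mol, a barrier's own median move is 2.7 kcal/mol: twice as much or more; these numbers leave aside how near either level comes to the truth. With 1.5 kcal/mol, the move of this pair's gap lies beyond the allowance of 0.7 kcal/mol; and the order that is called at B3LYP-D3(BJ)/def2-SVP cannot be called at ωB97M-V/def2-TZVP.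

How often such an estimate holds was counted on some computed cases of the class; for further cases it may hold less often.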